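Drawn as `C/[N:4]=[C:9](\C1CCC1)[C:1](C)=[N+:3]=[N-:2]>>C[n:4]1[c:9](C2CCC2)[c:1](C)[n:3][n:2]1`, the open-chain reactant carries a methyl group on the imine nitrogen N4 and a cyclobutyl group on the imine carbon C9. The neighbouring carbon C1 bears a second methyl group and the diazo unit, whose terminal nitrogen is N2. The step drawn here, read from left to right, is a ring closure of an alpha-diazoimine to a 1,2,3-triazole. N4-N2 is the one bond that forms, no bond breaks, and the atoms N4, C9, C1, N3 and N2 make up the ring of the product.

From these structures alone, the forecaster reasoned that the imine nitrogen would be a good nucleophile and the terminal diazo nitrogen electrophilic. It argued that the two ends would then approach along a path with scant repulsion. The forecaster thought that the cis placement of the methyl on N4 and the cyclobutyl group on C9 would leave the reactant preorganised for closure. The climb should cost mainly the planar conjugation lost in the diazo unit and some bending. For the whole step the forecaster argued that a high-energy diazo compound would give up a weak dipole for a delocalised ring with a full sextet. The product should therefore lie below the reactant.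

What remains open is the height of the climb and the energy of the product. Unless something else is named, an energy here is an electronic energy at ωB97M-V/def2-TZVP on geometries from B3LYP-D3(BJ)/def2-SVP in the gas phase, and a barrier is counted from the reactant at its lowest located minimum. The calculation gives the saddle point a barrier of 9.3 kcal/mol in electronic energy above the reactant at its lowest located minimum at ωB97M-V/def2-TZVP//B3LYP-D3(BJ)/def2-SVP in the gas phase. The blind forecast of 11.0 kcal/mol for the barrier in electronic energy above the reactant at its lowest located minimum at ωB97M-V/def2-TZVP//B3LYP-D3(BJ)/def2-SVP in the gas phase lies 1.7 kcal/mol over the calculated value and counts as a hit.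

The same saddle point can also be quoted at other levels. Keeping the structures of the saddle point and of the minima on both sides as B3LYP-D3(BJ)/def2-SVP gave them, the barrier in electronic energy above the reactant at its lowest located minimum in the gas phase is 8.5 kcal/mol at B3LYP-D3(BJ)/def2-SVP, 8.4 kcal/mol at B3LYP-D3(BJ)/6-31G(d), 11.2 kcal/mol at M06-2X/6-311+G(d,p), 8.9 kcal/mol at ωB97X-D/6-311+G(d,p) and 9.3 kcal/mol at ωB97M-V/def2-TZVP. The first comparison keeps the functional: set against B3LYP-D3(BJ)/def2-SVP, B3LYP-D3(BJ)/6-31G(d)//B3LYP-D3(BJ)/def2-SVP moves the barrier, counted from the reactant at its lowest located minimum, by 0.2 kcal/mol, which counts as about the same, both in electronic energy in the gas phase. With a change of functional, set against B3LYP-D3(BJ)/def2-SVP, M06-2X/6-311+G(d,p)//B3LYP-D3(BJ)/def2-SVP raises the barrier, counted from the reactant at its lowest located minimum, by 2.6 kcal/mol, both in electronic energy in the gas phase. Then, set against B3LYP-D3(BJ)/def2-SVP, ωB97X-D/6-311+G(d,p)//B3LYP-D3(BJ)/def2-SVP moves the barrier, counted from the reactant at its lowest located minimum, by 0.4 kcal/mol, which counts as about the same, both in electronic energy in the gas phase.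

Solvent comes in at this point. For acetonitrile, going from the gas phase to a conductor-like polarizable continuum model of acetonitrile at B3LYP-D3(BJ)/def2-SVP, in electronic energy, moves the barrier, counted from the reactant at its lowest located minimum, by 0.4 kcal/mol, which counts as about the same, and going from the gas phase to the SMD (solvation model based on density) continuum model of acetonitrile at B3LYP-D3(BJ)/def2-SVP, in electronic energy, moves the barrier, counted from the reactant at its lowest located minimum, by 0.3 kcal/mol, which counts as about the same. For toluene, going from the gas phase to a conductor-like polarizable continuum model of toluene at B3LYP-D3(BJ)/def2-SVP, in electronic energy, moves the barrier, counted from the reactant at its lowest located minimum, by 0.1 kcal/mol, which counts as about the same, and going from the gas phase to the SMD (solvation model based on density) continuum model of toluene at B3LYP-D3(BJ)/def2-SVP, in electronic energy, moves the barrier, counted from the reactant at its lowest located minimum, by 0.0 kcal/mol, which counts as about the same.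

The step leads on to the triazole. The path shows a reaction energy in electronic energy between the minima at the two ends of the path at B3LYP-D3(BJ)/def2-SVP in the gas phase that comes to -31.4 kcal/mol. The same path shows a reaction energy in electronic energy between the minima at the two ends of the path at ωB97M-V/def2-TZVP//B3LYP-D3(BJ)/def2-SVP in the gas phase that comes to -35.1 kcal/mol. The calculation also gives a reaction energy in electronic energy between the separate, relaxed molecules of the two sides at ωB97M-V/def2-TZVP//B3LYP-D3(BJ)/def2-SVP in the gas phase that comes to -33.2 kcal/mol. The blind forecast of -30.0 kcal/mol for the reaction energy in electronic energy between the separate, relaxed molecules of the two sides at ωB97M-V/def2-TZVP//B3LYP-D3(BJ)/def2-SVP in the gas phase lies 3.2 kcal/mol over the calculated value.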